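Student: Which bonds change in this step, how high is its barrier, and what margin do I keep for a further step of the same kind?

Tutor: Begin with the groups on the drawing: `C[N:2]([CH:8]=O)[CH:6]=[O:3]>>C/[N:2]=[CH:6]/[O:3][CH:8]=O`. The reacting atoms sit in one small molecule: N2 bears a methyl group and two formyl groups, and O3 is the doubly bonded oxygen of the formyl group on C6. The bonds that change in this step: a carbon-oxygen bond forms, a carbon-nitrogen bond breaks, a carbon-nitrogen single bond becomes a double bond and a carbon-oxygen double bond becomes a single bond; the members of its class, steps that start from one molecule, drawn from two public data sets and recomputed here, share this pattern. In the steps of one class the same bonds change and the same ones share an atom; the members have at most 10 non-hydrogen atoms.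

Now take the atoms in turn. C6 carries a hydrogen, O3 and N2. C8 carries a hydrogen, a doubly bonded oxygen of its own, and N2. The formyl group on C8 is the one that changes its partner. The N2-C8 bond breaks, and C8 forms the new C8-O3 bond to the oxygen of the neighbouring formyl group. On the other carbon, C6-O3 drops to a single bond and N2-C6 rises to a double bond. At the saddle point N2, C6, O3 and C8 make up a ring of four atoms. New in the product is O3 as a link between C6 and C8, while N2 now bears the methyl group and C6 alone.

Measured from the minimum at the reactant end of the path, the two barriers share one level, B3LYP-D3(BJ)/def2-SVP in the gas phase, which also gave geometries and harmonic frequencies; in this class one molecule passes through the saddle point. The zero-point energy is the vibrational energy left at absolute zero; the saddle point's share less the starting point's is added to the electronic barrier. This step has an electronic barrier of 44.0 kcal/mol; with zero-point energy it stands at 42.5 kcal/mol: a correction of -1.5 kcal/mol. Over 111 counted steps of the class: a median correction of -2.5 kcal/mol, -2.8 kcal/mol to -1.6 kcal/mol for four in five; this step's correction lies over that range. An estimate for a further step of the class: its electronic barrier with 2.5 kcal/mol taken off, give or take 0.9 kcal/mol; at least four counted steps in five bear that out. The rule's answer for this step is 41.5 kcal/mol, the calculated barrier 42.5 kcal/mol; they part by 1.0 kcal/mol: outside the margin.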